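The groups next to the metal open this case, and the step drawn here sets them out: `[RhH:5]<-1(<-[C-:1]#[O+])(<-[P](C(C)(C)C)(C(C)(C)C)C(C)(C)C)(<-[CH2:4]=[CH:2]1CN[C@H](Cn1c(S)nc2ccccc12)C)<-[C-]#[O+]>>[Rh:5](<-[C-]#[O+])(<-[C-:1]#[O+])(<-[P](C(C)(C)C)(C(C)(C)C)C(C)(C)C)[C@@H:2]([CH3:4])CN[C@H](Cn1c2ccccc2nc1S)C`. In the starting complex Rh5 bears tri-tert-butylphosphine and two carbon monoxide ligands. Rh5 also carries the hydride H5 and, side-on, the alkene C2-C4. From C2 a chain runs through a methylene group and a secondary amine to a stereocentre bearing a methyl group, then through a second methylene group to a ring nitrogen of a benzimidazole, whose carbon between both ring nitrogens carries a thiol group. The step is a hydride shift from rhodium to the end carbon of a bound alkene. As drawn, C4-H5 forms, and Rh5-H5 and Rh5-C4 break. Behind the structures and energies stands a neural network potential named OrbMol v2. In the end form, C2 sits on Rh5 as an alkyl carbon and a new stereocentre, and C4 is a methyl group.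

How does the alkene lie against the hydride at the start? The alkene starts turned across the bond from Rh5 to H5 and must line up on the way. Were other arrangements around the metal followed? Forms with the ligands rearranged were not computed. How far does the hydrogen travel, and what shape does the metal hold along the way? At the start Rh5-H5 is 1.54 Å, at the transition state 1.61 Å. C4-H5 passes from 1.54 Å at the saddle point to 1.09 Å at the end. At the transition state Rh5-C4 stands at 2.28 Å, and Rh5-C2 measures 2.19 Å at the saddle. C2-C4 is 1.39 Å at the start, 1.42 Å at the saddle point and 1.53 Å at the end. Rh5-C1 is 1.92 Å at the start and 1.98 Å at the transition state. Within the core of the shift, the angle C2-Rh5-H5 is 75° in the transition structure, and the angle Rh5-H5-C4 measures 92° at the saddle point.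

What does the shift cost? OrbMol v2 approximates ωB97M-V/def2-TZVPD, and a small network trained at this level on similar steps corrected its electronic energies. Zero-point energy is left out of the electronic energies, and a hydrogen moves in this step. Gas-phase electronic energy is meant, counted from the starting form. The path crosses a saddle point 16.4 kcal/mol above the start. The barrier comes from a single initial conformer. End minus start is -0.2 kcal/mol, too little to call one the lower.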